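The bonds to be made and broken lie between the named atoms of `C[C@@H]1[C@@H]2C[C@:4]2([OH:5])[CH2:3]1>>CC([C@@H]1C[C:4]1=[O:5])[CH3:3]`: C3-H5 is made, while O5-H5 and C3-C4 are broken. Steps of two public data sets, computed anew, with the same pattern of forming, breaking and order-changing bonds between the same elements make up its class. The reactant is a neutral bicyclic alcohol with five ring carbons, in which a three-membered ring and a four-membered ring share one carbon-carbon bond. C4 stands at one end of that shared bond and therefore belongs to both rings. It has three ring bonds: to C3, to the methylene group of the three-membered ring, and to the other bridgehead carbon. Its fourth substituent is the hydroxyl group, in which O5 is bonded to C4 and to H5. C3 is a methylene group of the four-membered ring, bearing two hydrogens. Besides C4, its ring neighbour is a carbon that carries one hydrogen and the methyl group, and this carbon is bonded in turn to the other bridgehead carbon. The reacting atoms therefore comprise a ring methylene carbon, a ring carbon bearing oxygen, the oxygen itself and the hydroxyl hydrogen. H5 passes from O5 to C3. Loss of C3-C4 opens the four-membered ring, while the three-membered ring stays intact. C4-O5 rises to a double bond. At the saddle point, the reacting atoms C3, C4, O5 and H5 form a ring of four atoms. The product, an isomer of the reactant, is a cyclopropanone: C4 now bears O5 as its carbonyl oxygen, and C3, with the former H5 as its third hydrogen, is one of the two methyl groups of an isopropyl group on the ring carbon next to C4. The geometries come from B3LYP-D3(BJ)/def2-SVP; the barriers, electronic energies in the gas phase, count from the minimum at the reactant end of the path. From B3LYP/def2-SVP to B3LYP-D3(BJ)/def2-SVP this step's barrier goes from 79.6 kcal/mol to 79.2 kcal/mol: by -0.4 kcal/mol. For that change the class's median is 0.0 kcal/mol over 194 steps computed alike; eight of ten lie between -0.4 kcal/mol and +0.4 kcal/mol; this step lies at the lower edge of that span. A small median move, 0.0 kcal/mol: what counts on a next step of this class computed alike is the allowance, 0.4 kcal/mol around the barrier at B3LYP/def2-SVP with the median added: it held in eight of ten or more of these steps. For this step the sum is 79.6 kcal/mol and the barrier at B3LYP-D3(BJ)/def2-SVP 79.2 kcal/mol: 0.4 kcal/mol apart, within the allowance; without the median added the miss is 0.4 kcal/mol; this step is itself among the 194 steps counted.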